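Ring first. In `C[C:4](C#N)=[N+:9]=[N-:3].C/[CH:2]=[N:6]/C>>C[C@:4]1(C#N)[N:9]=[N:3][N:6](C)[C@@H:2]1C` the reacting atoms at the saddle point form a ring of five atoms: C4, N9, N3, N6 and C2.

The step drawn here, read from left to right, is a 1,3-dipolar cycloaddition of a diazo compound to an imine.

Reading the drawing: C4 carries a methyl and a cyano group and is the carbon end of the diazo unit, with a formal plus charge on N9 and a formal minus charge on N3. In the imine, C2 carries a methyl group and a hydrogen, and N6 carries a methyl group. C4-C2 forms and N3-N6 forms. C4-N9 drops to a single bond, and C2-N6 drops to a single bond. The product has a five-membered ring and no formal charges.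

The saddle point and the minima on both sides were optimised at B3LYP-D3(BJ)/def2-SVP, and each other level here is a single point on those geometries. Open questions: how high is the barrier at the geometry's own level, what does each other level give for this saddle point, and how far apart do the numbers lie?

Convention for these notes: the level is B3LYP-D3(BJ)/def2-SVP in the gas phase, the energies are given in electronic energy and a barrier is counted from the separated molecules, unless something else is named. The geometry's own level has a barrier that comes to 19.5 kcal/mol above the separated molecules, in electronic energy at B3LYP-D3(BJ)/def2-SVP in the gas phase. With the same basis set and the dispersion term off, the step has a barrier that comes to 28.5 kcal/mol above the separated molecules, in electronic energy at B3LYP/def2-SVP//B3LYP-D3(BJ)/def2-SVP in the gas phase. Another basis set, with the term back on, gives a barrier that comes to 17.3 kcal/mol above the separated molecules, in electronic energy at B3LYP-D3(BJ)/6-31G(d)//B3LYP-D3(BJ)/def2-SVP in the gas phase. Three levels remain, and they share one basis set. The calculation has a barrier that comes to 20.3 kcal/mol above the separated molecules, in electronic energy at PBE0-D3(BJ)/def2-TZVP//B3LYP-D3(BJ)/def2-SVP in the gas phase for the opening one. Its neighbour brings a barrier that comes to 22.1 kcal/mol above the separated molecules, in electronic energy at ωB97M-V/def2-TZVP//B3LYP-D3(BJ)/def2-SVP in the gas phase. The closing entry is a barrier that comes to 24.6 kcal/mol above the separated molecules, in electronic energy at ωB97X-D/def2-TZVP//B3LYP-D3(BJ)/def2-SVP in the gas phase.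

Now the other end of the path: what do the same levels give for the product against the two starting molecules? The geometry's own level has a -22.6 kcal/mol reaction energy between the separate, relaxed molecules of the two sides, in electronic energy at B3LYP-D3(BJ)/def2-SVP in the gas phase. With the dispersion term off, the entry is a -14.5 kcal/mol reaction energy between the separate, relaxed molecules of the two sides, in electronic energy at B3LYP/def2-SVP//B3LYP-D3(BJ)/def2-SVP in the gas phase. The other basis set gives a -23.8 kcal/mol reaction energy between the separate, relaxed molecules of the two sides, in electronic energy at B3LYP-D3(BJ)/6-31G(d)//B3LYP-D3(BJ)/def2-SVP in the gas phase. The three remaining levels begin with a -27.4 kcal/mol reaction energy between the separate, relaxed molecules of the two sides, in electronic energy at PBE0-D3(BJ)/def2-TZVP//B3LYP-D3(BJ)/def2-SVP in the gas phase. Next comes a -27.3 kcal/mol reaction energy between the separate, relaxed molecules of the two sides, in electronic energy at ωB97M-V/def2-TZVP//B3LYP-D3(BJ)/def2-SVP in the gas phase. The closing entry is a -25.0 kcal/mol reaction energy between the separate, relaxed molecules of the two sides, in electronic energy at ωB97X-D/def2-TZVP//B3LYP-D3(BJ)/def2-SVP in the gas phase.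

Which way, and by how much, does each level shift the barrier against the geometry's own level? Same order as before. At B3LYP-D3(BJ)/def2-SVP, in electronic energy, the D3(BJ) dispersion term lowers the barrier, counted from the separated molecules, by 9.0 kcal/mol. Then the other basis set: in electronic energy in the gas phase, the change from B3LYP-D3(BJ)/def2-SVP to B3LYP-D3(BJ)/6-31G(d)//B3LYP-D3(BJ)/def2-SVP lowers the barrier, counted from the separated molecules, by 2.2 kcal/mol. For the opening level of the remaining three, in electronic energy in the gas phase, the change from B3LYP-D3(BJ)/def2-SVP to PBE0-D3(BJ)/def2-TZVP//B3LYP-D3(BJ)/def2-SVP moves the barrier, counted from the separated molecules, by 0.8 kcal/mol: the two values count as about the same. Next in line, in electronic energy in the gas phase, the change from B3LYP-D3(BJ)/def2-SVP to ωB97M-V/def2-TZVP//B3LYP-D3(BJ)/def2-SVP raises the barrier, counted from the separated molecules, by 2.6 kcal/mol. And for the closing level, in electronic energy in the gas phase, the change from B3LYP-D3(BJ)/def2-SVP to ωB97X-D/def2-TZVP//B3LYP-D3(BJ)/def2-SVP raises the barrier, counted from the separated molecules, by 5.1 kcal/mol.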